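Look at the reactant, `C[C:4](=[O:8])[C:9](N)=O`, as it is drawn, and start with the groups around the reacting atoms. C4 is a ketone carbon: it carries a methyl group, a double bond to O8, and a single bond to C9. C9 is the carbon of a primary amide, so it holds an amino group and a carbonyl oxygen of its own. Two carbonyl carbons, then, stand side by side, joined by C4-C9.

Now look at the product, `C[C-:4]=[O+:8][C:9](N)=O`. What has changed? The amide carbon has left C4 and sits on the ketone oxygen. In labels: C4-C9 breaks and O8-C9 forms. The amide group travels as a unit from one end of the old carbonyl to the other. The drawing places a negative formal charge on C4 and a positive one on O8. Here is the whole step with its labels: `C[C:4](=[O:8])[C:9](N)=O>>C[C-:4]=[O+:8][C:9](N)=O`.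

Which atoms take part at the saddle point? Only C4, O8 and C9, and there the reacting atoms form a ring of three atoms. The saddle point and the minima on both sides of it were optimised at B3LYP-D3(BJ)/def2-SVP; every other level is a single point on those geometries.

You now have two questions. How high is the barrier of this migration? And how does the number depend on the level at which you ask for it? Before any energy, fix the convention: energies are given in electronic energy at B3LYP-D3(BJ)/def2-SVP in the gas phase, unless something else is named, and a barrier is counted from the minimum at the reactant end of the path.

Take the shifts before the barriers themselves. What does the dispersion term do? On these geometries, at B3LYP-D3(BJ)/def2-SVP, in electronic energy, the D3(BJ) dispersion term raises the barrier, counted from the minimum at the reactant end of the path, by 1.1 kcal/mol. Next, leave the level of the geometry for another one, and in electronic energy in the gas phase, the change from B3LYP-D3(BJ)/def2-SVP to M06-2X/def2-TZVP//B3LYP-D3(BJ)/def2-SVP lowers the barrier, counted from the minimum at the reactant end of the path, by 2.5 kcal/mol. And the last level of the set? There, in electronic energy in the gas phase, the change from B3LYP-D3(BJ)/def2-SVP to ωB97M-V/def2-TZVP//B3LYP-D3(BJ)/def2-SVP lowers the barrier, counted from the minimum at the reactant end of the path, by 3.3 kcal/mol.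

With the shifts in your notes, you can write the barriers down side by side, in the same order of levels. On the geometries optimised at B3LYP-D3(BJ)/def2-SVP, the saddle point's and those of the minima on both sides, the barrier in electronic energy above the minimum at the reactant end of the path in the gas phase comes to 81.3 kcal/mol at B3LYP-D3(BJ)/def2-SVP, 80.2 kcal/mol at B3LYP/def2-SVP, 78.8 kcal/mol at M06-2X/def2-TZVP and 78.0 kcal/mol at ωB97M-V/def2-TZVP.

One thing is still open: where does the product minimum lie relative to the reactant minimum? For the level of the geometry the calculation gives a reaction energy in electronic energy between the minima at the two ends of the path at B3LYP-D3(BJ)/def2-SVP in the gas phase that comes to 55.6 kcal/mol. Leaving out the dispersion term, you find a reaction energy in electronic energy between the minima at the two ends of the path at B3LYP/def2-SVP//B3LYP-D3(BJ)/def2-SVP in the gas phase that comes to 54.7 kcal/mol. The third level yields a reaction energy in electronic energy between the minima at the two ends of the path at M06-2X/def2-TZVP//B3LYP-D3(BJ)/def2-SVP in the gas phase that comes to 53.5 kcal/mol. The fourth level closes the set with a reaction energy in electronic energy between the minima at the two ends of the path at ωB97M-V/def2-TZVP//B3LYP-D3(BJ)/def2-SVP in the gas phase that comes to 53.1 kcal/mol.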